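Bonds to make and break in `[H]/N=[CH:9]\[C:1](C)(C)[C:3](C)=O>>C[C:1](C)=[C:9]=N.C[CH:3]=O`: C3-H9, C9-H9 and C1-C3. The bonds that change in this step: a carbon-hydrogen bond forms, a carbon-carbon bond breaks, a carbon-hydrogen bond breaks and a carbon-carbon single bond becomes a double bond; the members of its class, steps that start from one molecule, drawn from two public data sets and recomputed here, share this pattern. Membership goes by the changing bonds and by which of them share an atom, not by what else the molecule bears; the largest member has 10 non-hydrogen atoms.

Start with the reactant, a single open-chain molecule that holds one ketone and one imine. C1 is a quaternary carbon: it bears two methyl groups and is joined to both C3 and C9. C3 is the ketone carbon, with its oxygen and a third methyl group. C9 is the imine carbon, double-bonded to a nitrogen that carries its own hydrogen, and H9 is the lone hydrogen on C9. H9 moves from C9 to C3: C9-H9 breaks and C3-H9 forms. C1-C3 breaks in the same step, which cuts the molecule into two fragments. At the saddle point the reacting atoms form a ring of four atoms: C1, C9, H9 and C3. C1-C9 rises to a double bond. The ketenimine `C[C:1](C)=[C:9]=N` is one product: C9 now bears no hydrogen and stands between C1 and the nitrogen, with a double bond to each. Acetaldehyde `C[CH:3]=O` is the other: C3 now bears the former H9 in place of C1.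

Both barriers are electronic energies in the gas phase, counted from the minimum at the reactant end of the path, on geometries from B3LYP-D3(BJ)/def2-SVP. 79.7 kcal/mol at B3LYP/def2-SVP, 80.4 kcal/mol at B3LYP-D3(BJ)/def2-SVP: this step's barrier moves by +0.7 kcal/mol between the two. The class's own record, 309 steps computed alike: a median move of -0.2 kcal/mol, eight of ten from -0.6 kcal/mol to +0.3 kcal/mol: this step lies over the upper end of that span. The class's median move is small, -0.2 kcal/mol, so it is the allowance that counts; what carries over to a next step computed alike is the barrier at B3LYP/def2-SVP plus the class's median, with an allowance of 0.5 kcal/mol, as an estimate of the barrier at B3LYP-D3(BJ)/def2-SVP: of the steps counted, eight of ten or more bear that out. This step's own barriers, 79.7 kcal/mol at B3LYP/def2-SVP and 80.4 kcal/mol at B3LYP-D3(BJ)/def2-SVP, differ by 0.7 kcal/mol; the class's median added gives a sum of 79.5 kcal/mol, 0.9 kcal/mol away: outside the allowance; here the barrier at B3LYP/def2-SVP taken as it is lies nearer than the sum. This step is itself among the 309 steps counted.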